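For the reaction `CC[C:4]#[N+:5][CH2-:3].CC(=O)[C:2]#[CH:1]>>CC[C:4]1=[N:5][CH2:3][CH:1]=[C:2]1C(C)=O`, which bonds change, and how high is the barrier of the step?

Answer, starting from the structures. In `CC[C:4]#[N+:5][CH2-:3]` three heavy atoms form a chain, C3, N5, C4: C3 is a methylene end bearing the formal negative charge, N5 bears the formal positive charge, and C4 carries the ethyl group and is joined to N5 by a triple bond. In `CC(=O)[C:2]#[CH:1]` the triple bond lies between C1 and C2: C1 is the terminal carbon and holds one hydrogen, while C2 carries the acetyl group. The two ends of the chain, C3 and C4, are the atoms that take up new bonds, and the two alkyne carbons are the atoms they bond to. The product `CC[C:4]1=[N:5][CH2:3][CH:1]=[C:2]1C(C)=O` shows which end goes to which: C4-C2 forms and C3-C1 forms. The ethyl group and the acetyl group therefore stand on neighbouring ring carbons, C4 and C2, and the methylene carbon C3 is bonded to N5 and to C1, the carbon with the one hydrogen. C2-C1, a triple bond in the alkyne, is drawn as a double bond in the product. N5 and C4 are joined by a double bond as drawn in the product, which bears no formal charge. Two bonds form and nothing leaves: every atom of both reactants stands in the product, which holds a five-membered ring.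

The height of the barrier comes from a calculation. Energies are electronic, at B3LYP-D3(BJ)/def2-SVP; the barrier is counted from the complex of the two partners; each number in a solvent rests on single points at the gas-phase geometries and is set against the gas phase; 0.5 kcal/mol or less counts as about the same. The calculation gives a barrier of 4.3 kcal/mol in the gas phase. In the conductor-like model acetonitrile lowers the barrier by 1.8 kcal/mol and toluene lowers it by 0.9 kcal/mol. In SMD acetonitrile lowers the barrier by 1.5 kcal/mol and toluene lowers it by 0.8 kcal/mol. For each solvent the two continuum models, the conductor-like one and SMD, give barriers within 0.5 kcal/mol of each other. The charges are IAO charges. The labelled atoms are the methylene carbon C3, the nitrogen N5, the ethyl-bearing carbon C4, the terminal alkyne carbon C1 and the acetyl-bearing alkyne carbon C2; at them C4-C2 and C3-C1 form, and C2-C1 goes from a triple bond to a double bond as drawn. Signs aside, the labelled atoms bear about as much charge at the transition state as at the reactant end of the path. In every 100 steps computed alike whose labelled atoms bear about as much charge, signs aside, at the transition state, acetonitrile in the conductor-like model lowers the barrier in 54, raises it in 13 and leaves it about the same in 33: this step belongs to the 54 with the lower barrier; in SMD acetonitrile lowers this step's barrier.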